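Which bonds change in the step `C[C:5]#[N+:7][S-:6].C[C:4](C)=[N:3]C(F)(F)F>>C[C:5]1=[N:7][S:6][N:3](C(F)(F)F)[C:4]1(C)C`, where partner A is `C[C:5]#[N+:7][S-:6]`, which bears C5, S6 and N7, and partner B is `C[C:4](C)=[N:3]C(F)(F)F`, which bears N3 and C4, how far have they come at the transition state, and how high is the barrier?

The answer opens with the frontier orbitals. Partner A has the HOMO of partner A at -5.7 eV at B3LYP-D3(BJ)/def2-SVP and the LUMO of partner A at -0.2 eV at B3LYP-D3(BJ)/def2-SVP. Partner B has the HOMO of partner B at -7.7 eV at B3LYP-D3(BJ)/def2-SVP and the LUMO of partner B at -1.2 eV at B3LYP-D3(BJ)/def2-SVP. Which pairing of a filled orbital on one partner with an empty orbital on the other lies closer in energy? The gap from the HOMO of partner B to the LUMO of partner A at B3LYP-D3(BJ)/def2-SVP, 7.6 eV, is larger than the gap from the HOMO of partner A to the LUMO of partner B at B3LYP-D3(BJ)/def2-SVP, 4.5 eV.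

The step drawn here, read from left to right, is a 1,3-dipolar cycloaddition of a nitrile sulfide to an imine. This way round is computed here as a rival to the other one; whether partners of these two kinds take it in an experiment is not said here.

Now the drawn structures. The product `C[C:5]1=[N:7][S:6][N:3](C(F)(F)F)[C:4]1(C)C` holds a five-membered ring. Going round it, C5 is joined to N7, N7 to S6, S6 to N3, N3 to C4, and C4 to C5. Two bonds form, C5-C4 and S6-N3. No bond breaks outright in the drawing. C5-N7 is drawn triple in partner A and double in the product, and C4-N3 drops to a single bond. C5 carries a methyl group, C4 carries two methyl groups, and N3 carries the trifluoromethyl group. In partner A, S6 bears the formal negative charge and N7 the formal positive charge.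

That leaves several open questions. How many stages does the path have? The path has a single stage. How long are the new bonds at the saddle point? The optimised structure, with a single imaginary frequency of 398i cm-1, has lengths of 2.08 Å for C5-C4 and 2.55 Å for S6-N3 at the transition state. In the new ring the calculation finds C5-C4 at 1.55 Å at the product end of the path and S6-N3 at 1.77 Å.

How far has each bond come? The charges are IAO charges and the bond orders are of Wiberg's kind, in the IAO basis, at B3LYP-D3(BJ)/def2-SVP. The two new bonds appear as C5-C4 with a bond order of 0.39 at the transition state and S6-N3 with a bond order of 0.27. C5-C4 has made 41% of its change in bond order, and S6-N3 has made 30% of its change in bond order. The two bonds drawn as multiple bonds in the partners stand as C5-N7 with a bond order of 2.06 and C4-N3 with a bond order of 1.45. Where does the saddle point lie between the two ends? On average the two forming bonds stand at 36% of their change in bond order, and the transition state is early.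

Which partner gives electrons on the way there? At the sulfur end of partner A, the calculation has a charge of -0.16 e on S6 at the reactant end of the path and a charge of 0.20 e on S6 at the transition state. At the carbon end of the imine bond in partner B, it has a charge of 0.26 e on C4 at the reactant end of the path and a charge of 0.16 e on C4 at the transition state.

What does it cost to bend each partner into shape? Energies are given in electronic energy at ωB97X-D/def2-SVP//B3LYP-D3(BJ)/def2-SVP in the gas phase, unless something else is named, and a barrier is counted from the complex of the two partners. The electronic distortion energy of partner A at B3LYP-D3(BJ)/def2-SVP in the gas phase, 20.4 kcal/mol, is larger than that of partner B, 12.1 kcal/mol. Set against that cost stands an electronic interaction energy of -20.2 kcal/mol between the two distorted partners at the transition state at B3LYP-D3(BJ)/def2-SVP in the gas phase.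

How high is the step itself? For the climb the calculation gives a barrier in electronic energy above the complex of the two partners at ωB97X-D/def2-SVP//B3LYP-D3(BJ)/def2-SVP in the gas phase that comes to 29.3 kcal/mol. And where does the step end? The computed path closes with a -17.2 kcal/mol reaction energy in electronic energy between the minima at the two ends of the path at ωB97X-D/def2-SVP//B3LYP-D3(BJ)/def2-SVP in the gas phase.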